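Question: how does the step `O=S(=O)(c1ccccc1)[CH:1]=[N+:9]=[N-:4].FC(F)[C:8]#[CH:5]>>O=S(=O)(c1ccccc1)[C@H:1]1[N:9]=[N:4][C:8](C(F)F)=[CH:5]1` run from its reactant end to its product end, and how high is its barrier?

The reacting atoms form a ring of five atoms: C1, N9, N4, C8 and C5. On the left, C1 carries the phenylsulfonyl group and one hydrogen and is doubly bonded to N9, which bears the formal positive charge and is doubly bonded in turn to N4, which bears the formal negative charge. In the other partner, C8 carries the difluoromethyl group and is triply bonded to C5, which carries one hydrogen. Two bonds form, C1-C5 and N4-C8, and these close the ring. On the right, C1 is a saturated carbon that still holds the sulfonyl group, N9 and N4 are joined by a double bond, C8 and C5 are joined by a double bond, and no formal charges remain. C1-N9 is drawn double on the left and single on the right. C5-C8 is drawn triple on the left and double on the right.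

The step drawn here, read from left to right, is a 1,3-dipolar cycloaddition of a diazo compound to an alkyne.

The drawing leaves open where the transition state lies and what the barrier is, and the answer goes along the path to reach both. The path has a single stage. What follows is electronic energy at B3LYP-D3(BJ)/def2-SVP in the gas phase wherever nothing else is named, with each barrier counted from the complex of the two partners. By bond order is meant the Wiberg bond order in the IAO basis, by charge the IAO charge.

The atoms to watch are the pairs C1 with C5 and N4 with C8. 1% into the stretch of the path in which the bonds change, the electronic energy at B3LYP-D3(BJ)/def2-SVP in the gas phase stands at 10.2 kcal/mol above the complex of the two partners; C1-C5 is 2.58 Å long (bond order 0.07), N4-C8 is 2.68 Å long (0.05).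

Where does the transition state lie? The transition state lies at 30% of the stretch of the path in which the bonds change. Judged by how far the bond changes have come, the transition state is early.

What are the lengths of C1-C5 and N4-C8 there? 30% into the stretch of the path in which the bonds change, the electronic energy at B3LYP-D3(BJ)/def2-SVP in the gas phase stands at 16.6 kcal/mol above the complex of the two partners; C1-C5 is 2.20 Å long (bond order 0.31), N4-C8 is 2.38 Å long (0.22).

How high is that barrier? The climb comes out as a 16.6 kcal/mol barrier in electronic energy above the complex of the two partners at B3LYP-D3(BJ)/def2-SVP in the gas phase. Beside this comes a 19.6 kcal/mol barrier in electronic energy above the complex of the two partners at ωB97M-V/def2-TZVP//B3LYP-D3(BJ)/def2-SVP in the gas phase.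

Then the same atoms C1, C5, N4 and C8 come back into view. 97% into the stretch of the path in which the bonds change, the electronic energy at B3LYP-D3(BJ)/def2-SVP in the gas phase stands at 38.2 kcal/mol below the complex of the two partners; C1-C5 is 1.52 Å long (bond order 1.03), N4-C8 is 1.56 Å long (0.99).

The point at 97% of that stretch is not the path's end: its energy stands 13.9 kcal/mol above the minimum at the product end of the path. The calculation gives a -52.1 kcal/mol reaction energy in electronic energy between the minima at the two ends of the path at B3LYP-D3(BJ)/def2-SVP in the gas phase.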